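`CC[CH:4]=[C:7]=O.BrC=[C:3]=[O:6]`

Two new bonds have to be made: C4-C3 and C7-O6. In the same step, C4-C7 drops to a single bond and C3-O6 drops to a single bond. C4 and C7 are the two adjacent carbons of the ketene `CC[CH:4]=[C:7]=O`: C4 bears the ethyl group and C7 bears the oxygen. C3 and O6 are the carbonyl carbon and oxygen of the ketene `[O:6]=[C:3]=CBr`, whose other carbon carries the bromine. No bond is lost outright; each partner gives up one double bond of its cumulated pair. C4, C7, O6 and C3 make up the four-membered ring of `CC[C@H:4]1[C:7](=O)[O:6]/[C:3]1=C/Br`. In that ring, C7 is the carbonyl carbon, C4 keeps the ethyl group, and C3 carries an exocyclic double bond to the carbon bearing the bromine. As drawn, from left to right, this step is a [2+2] cycloaddition of two ketenes to a 4-alkylidene beta-lactone (the diketene type).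

The saddle point of this step and the minima on both sides were optimised at B3LYP-D3(BJ)/def2-SVP; every other level named below is a single point on those geometries. How high does the saddle point stand above the separated ketenes? How far does that number differ from one level to the next? And what energy lies between the two sides of the step? The level is B3LYP-D3(BJ)/def2-SVP in the gas phase and the energies are given in electronic energy, unless something else is named; a barrier is counted from the separated molecules. The climb to the optimised saddle point comes out as a barrier in electronic energy above the separated molecules at B3LYP-D3(BJ)/def2-SVP in the gas phase that comes to 14.5 kcal/mol. A single point gives a barrier in electronic energy above the separated molecules at ωB97M-V/def2-TZVP//B3LYP-D3(BJ)/def2-SVP in the gas phase that comes to 15.6 kcal/mol. The next single point gives a barrier in electronic energy above the separated molecules at ωB97X-D/def2-TZVP//B3LYP-D3(BJ)/def2-SVP in the gas phase that comes to 16.9 kcal/mol.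

Now the two ends of the step. The optimised structures carry a -35.6 kcal/mol reaction energy in electronic energy between the separate, relaxed molecules of the two sides at B3LYP-D3(BJ)/def2-SVP in the gas phase. The first single point gives a -35.9 kcal/mol reaction energy in electronic energy between the separate, relaxed molecules of the two sides at ωB97M-V/def2-TZVP//B3LYP-D3(BJ)/def2-SVP in the gas phase. The second gives a -34.9 kcal/mol reaction energy in electronic energy between the separate, relaxed molecules of the two sides at ωB97X-D/def2-TZVP//B3LYP-D3(BJ)/def2-SVP in the gas phase.

Each single-point barrier can now be set beside that of the geometries' own level. In electronic energy in the gas phase, the change from B3LYP-D3(BJ)/def2-SVP to ωB97M-V/def2-TZVP//B3LYP-D3(BJ)/def2-SVP raises the barrier, counted from the separated molecules, by 1.1 kcal/mol. In electronic energy in the gas phase, the change from B3LYP-D3(BJ)/def2-SVP to ωB97X-D/def2-TZVP//B3LYP-D3(BJ)/def2-SVP raises the barrier, counted from the separated molecules, by 2.4 kcal/mol.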